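Let us start where the forecaster started, with what it could see: two structures on the board, the bonds that change, the level, the medium and what was asked. It saw no number of the calculation, and neither have we yet, so we begin with the drawing. We write the step as `CC(C)[C:1]1=[CH:5][CH:2]=[CH:8][C@H:4]1[B:7](C)C>>CC(C)[C:1]1=[CH:4][C@H:8]([B:7](C)C)[CH:2]=[CH:5]1`.

As drawn, from left to right, this step is a [1,5]-sigmatropic shift of a boryl group around a cyclopentadiene ring.

The drawing shows a five-membered carbon ring on each side. In the reactant, B7 carries two methyl groups and is bonded to C4, the one saturated ring carbon. C1 bears the isopropyl group, and the two double bonds of the ring are C1-C5 and C2-C8. On the product side, B7 is bonded to C8, the ring neighbour of C4, and the double bonds are C1-C4 and C2-C5. So B7-C8 forms and B7-C4 breaks. In the same step C4-C1 rises to a double bond and C2-C5 rises to a double bond; C8-C2 drops to a single bond and C5-C1 drops to a single bond.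

Now the reasoning that was possible from this alone. The forecaster reasoned that the empty p orbital on boron could accept electron density from the diene while the departing bond was still partly intact. It pictured a bridged arrangement with B7 above the ring face, roughly equidistant from C4 and C8. The forecaster argued that no charge separation would be needed and that the ring would hold the two carbons at a fixed distance. It guessed a single figure for the barrier in the gas phase on those grounds of its own. The forecaster reasoned that the isopropyl group on C1 should help both sides to a similar degree, and that the two ends would lie nearly even. A transition state close to symmetric and central should then result. The forecaster expected both partial bonds to boron to be stretched at that point. The breaking bond should be marginally shorter than the forming one, with the product side slightly less favoured by the substitution pattern, though this link is mistaken: by Hammond's postulate, a less favoured product points to a later transition state and a longer breaking bond.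

Let us turn to the calculation. The saddle point it locates carries a single imaginary frequency of 237i cm-1. B7-C8 makes up 45% of the stretching of the two forming and breaking bonds in the imaginary mode, and B7-C4 makes up 55% of the stretching of the two forming and breaking bonds in the imaginary mode.

We take the bond that breaks, and for it we have a B7-C4 distance of 1.61 Å at the reactant end of the path, and then a B7-C4 distance of 1.79 Å at the transition state. The forecast of 2.12 Å for B7-C4 came out 0.33 Å too long.

Then the new bond, where the calculation has a B7-C8 distance of 1.61 Å at the product end of the path, and then a B7-C8 distance of 1.76 Å at the transition state. The forecast of 2.18 Å for B7-C8 came out 0.42 Å too long.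

Lengths are one measure, and we want a second one. Before we go on, a convention: by bond order is meant the Wiberg bond order in the IAO basis, by charge the IAO charge, at B3LYP-D3(BJ)/def2-SVP.

Where does the charge sit? On boron we find B7 with a charge of 0.33 e at the reactant end of the path, then B7 with a charge of 0.27 e at the transition state. The ring carbon that starts out bonded to boron shows C4 with a charge of -0.24 e at the reactant end of the path, then C4 with a charge of -0.20 e at the transition state. Its neighbour on the other side of the shift shows C8 with a charge of -0.15 e at the reactant end of the path, then C8 with a charge of -0.20 e at the transition state.

What does the ring do meanwhile? Next to the isopropyl carbon we find a C4-C1 bond order of 1.28 and a C5-C1 bond order of 1.40. The other two ring bonds on the list show a C2-C5 bond order of 1.47 and a C8-C2 bond order of 1.27.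

How far have the bonds to boron come? The optimised structure has a B7-C8 bond order of 0.56 and a B7-C4 bond order of 0.52. B7-C8 stands at 58% of its change in bond order, and B7-C4 stands at 48% of its change in bond order. On average the two forming and breaking bonds stand at 53% of their change in bond order, with a synchronicity of 0.91 at the transition state. The blind forecast that the transition state would be central holds: the saddle point is central.

That leaves the energies, and we fix the convention for them first: energies are given in electronic energy at M06-2X/def2-TZVP//B3LYP-D3(BJ)/def2-SVP in the gas phase, unless something else is named, and a barrier is counted from the reactant at its lowest located minimum.

The two sides of the step stand at a reaction energy in electronic energy between the separate, relaxed molecules of the two sides at M06-2X/def2-TZVP//B3LYP-D3(BJ)/def2-SVP in the gas phase that comes to -0.1 kcal/mol.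

Does the medium move the climb? In one continuum model, going from the gas phase to the SMD (solvation model based on density) continuum model of toluene at B3LYP-D3(BJ)/def2-SVP, in electronic energy, moves the barrier, counted from the reactant at its lowest located minimum, by 0.0 kcal/mol, which counts as about the same. In the same model for the polar medium, going from the gas phase to the SMD (solvation model based on density) continuum model of acetonitrile at B3LYP-D3(BJ)/def2-SVP, in electronic energy, moves the barrier, counted from the reactant at its lowest located minimum, by 0.2 kcal/mol, which counts as about the same.

Last comes the height of the climb itself, across the functionals. In the calculation, the barrier in electronic energy above the reactant at its lowest located minimum in the gas phase, always with the saddle point and the minima on both sides as optimised at B3LYP-D3(BJ)/def2-SVP, comes to 3.6 kcal/mol at B3LYP-D3(BJ)/def2-SVP, 0.8 kcal/mol at PBE0-D3(BJ)/def2-SVP, 3.9 kcal/mol at ωB97X-D/6-311+G(d,p), 3.6 kcal/mol at ωB97X-D/def2-TZVP and 2.3 kcal/mol at M06-2X/def2-TZVP. The blind forecast of 12.0 kcal/mol for the barrier in electronic energy above the reactant at its lowest located minimum at M06-2X/def2-TZVP//B3LYP-D3(BJ)/def2-SVP in the gas phase came out 9.7 kcal/mol too high.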